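On seeing `C[CH:4]1CC(C)(C)[C:3]1(N)[OH:2]`, the forecaster thought of a hydrogen that would have to hop across a small ring. The drawn structures say this much. C3 is a member of a four-membered carbon ring and carries an amino group and the hydroxyl group O2-H2. C4 is its ring neighbour and carries a methyl group. In the product `C[CH2:4]CC(C)(C)[C:3](N)=[O:2]` the ring is open, C4-C3 breaks, O2-H2 breaks, C4-H2 forms, and C3-O2 rises to a double bond.

What would such a step cost? The forecaster reasoned that a direct hop of a hydroxyl hydrogen onto the departing carbon should be costly. It reasoned that opening the small ring should pay energy back as the ring bond stretches. The forecaster argued that the amino group would support the growing carbonyl character at C3, and that the methyl group should make C4 easier to release. Weighing these, the forecaster expected a barrier above that of an ordinary ring opening but below that of an unassisted alcohol fragmentation. For the geometry it pictured a ring bond clearly stretched, and it pictured a hydroxyl bond lengthened but not yet severed. The forecaster thought that the energy released on the way to the amide would keep the saddle point midway between the two minima.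

What has to be known before any of this can be checked? To begin with, that there is one saddle point to look at: the path runs in one stage, and the optimised saddle point has a single imaginary frequency of 1266i cm-1. The reacting atoms there form a ring of four.

How long is the ring bond? The path starts with C4-C3 measuring 1.57 Å at the reactant end of the path. At the saddle point the calculation finds C4-C3 measuring 2.41 Å at the transition state. On this distance, the forecast of 2.15 Å for C4-C3 came out 0.26 Å too short.

And the hydroxyl bond? It begins with O2-H2 measuring 0.96 Å at the reactant end of the path. The saddle-point geometry has O2-H2 measuring 1.06 Å at the transition state. The forecast of 1.35 Å for O2-H2 came out 0.29 Å too long.

Where is the hydrogen heading meanwhile? The optimised structure shows C4-H2 measuring 1.76 Å, against C4-H2 measuring 1.10 Å at the product end of the path.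

Lengths alone do not say how far each bond has changed, and a scale is needed for that: the bond orders are of Wiberg's kind, in the IAO basis and the charges are IAO charges, at B3LYP-D3(BJ)/def2-SVP. On that scale, C4-C3 has made 73% of its change in bond order at the transition state, while O2-H2 has made 32% of its change in bond order. For the new bond, C4-H2 has made 21% of its change in bond order. What does the average say? On average the three forming and breaking bonds stand at 42% of their change in bond order. As to the place of the saddle point along the path, the blind forecast that the transition state would be central holds: the saddle point is central.

The remaining question is the height, and an energy needs its convention stated: the level is ωB97M-V/def2-TZVP//B3LYP-D3(BJ)/def2-SVP in the gas phase and the energies are given in electronic energy, unless something else is named; a barrier is counted from the minimum at the reactant end of the path. The two ends of the path are separated by a -29.9 kcal/mol reaction energy in electronic energy between the minima at the two ends of the path at ωB97M-V/def2-TZVP//B3LYP-D3(BJ)/def2-SVP in the gas phase. The climb comes out as a barrier of 56.8 kcal/mol in electronic energy above the minimum at the reactant end of the path at ωB97M-V/def2-TZVP//B3LYP-D3(BJ)/def2-SVP in the gas phase. For the height, the blind forecast of 57.0 kcal/mol for the barrier in electronic energy above the minimum at the reactant end of the path at ωB97M-V/def2-TZVP//B3LYP-D3(BJ)/def2-SVP in the gas phase came out 0.2 kcal/mol too high, which counts as a hit.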